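Read as drawn, the reaction `CC(C)(C)[S:8][O:7][CH2:6][C:9]#[C:3]C(F)F>>CC(C)(C)[S@@:8](=[O:7])[C:3](C(F)F)=[C:9]=[CH2:6]` carries a tert-butyl group on S8 and a difluoromethyl group on C3, and C6 is a methylene carbon joined to O7 and to C9. As drawn, from left to right, this step is a [2,3]-sigmatropic rearrangement of a propargylic sulfenate to an allenyl sulfoxide. On the left stands a single open-chain molecule, the sulfenate: S8 is divalent, bonded to O7 and to the tert-butyl carbon, and the five atoms S8, O7, C6, C9 and C3 form an unbranched chain, with a triple bond between C9 and C3. On the right stands a single molecule as well, a sulfoxide whose sulfur S8 bears O7, the tert-butyl group and C3, with one configuration drawn at S8. In this product C3, C9 and C6 make up an allene, in which C9 carries a double bond to each of its two neighbours. The new bond on the product side is C3-S8, joining the two ends of the chain. The bond that is gone is C6-O7. O7-S8 rises to a double bond, and C9-C6 rises to a double bond. C3-C9, a triple bond on the left, is drawn as a double bond on the right. One set of geometries, optimised at B3LYP-D3(BJ)/def2-SVP, serves both levels; the energies are electronic, in the gas phase; each reaction energy is taken between the reactant and the product, each at its lowest located minimum. At M06-2X/def2-TZVP this step's reaction energy is -4.5 kcal/mol; at ωB97M-V/def2-TZVP it is -7.0 kcal/mol: the reaction energy shifts by -2.5 kcal/mol. Within the class, over 138 counted steps, the same change of level shifts the reaction energy by -2.6 kcal/mol in the median, by -3.4 kcal/mol to -1.9 kcal/mol in eight of ten; this step, one of those counted, lies inside that span. With a further step of this class in hand, take 2.6 kcal/mol off the value at M06-2X/def2-TZVP, and the result estimates that step's reaction energy at ωB97M-V/def2-TZVP, give or take 0.8 kcal/mol, that span's farthest reach from its median; the margin is on the shift between the two levels alone, not on how accurate either level is. Applied to this step, the rule turns -4.5 kcal/mol into -7.1 kcal/mol (less 2.6 kcal/mol); at ωB97M-V/def2-TZVP the calculation gives -7.0 kcal/mol; the difference, 0.1 kcal/mol, is inside the margin; taken over unchanged, the value at M06-2X/def2-TZVP would lie 2.5 kcal/mol from the one at ωB97M-V/def2-TZVP.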